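`O=c1o[cH:6][cH:8][cH:9][cH:1]1.O=[N+]([O-])[CH:4]=[CH2:3]`

Which bonds have to be made and broken among C1, C6, C3 and C4 can be read from the reaction as drawn: `O=c1o[cH:6][cH:8][cH:9][cH:1]1.O=[N+]([O-])[CH:4]=[CH2:3]>>O=C1O[C@H:6]2[CH:8]=[CH:9][C@@H:1]1[C@H:4]([N+](=O)[O-])[CH2:3]2`. The step drawn here, read from left to right, is a Diels-Alder reaction of a 2-pyrone with an alkene. C1-C4 and C6-C3 are the two bonds that form, and the drawing marks no bond that breaks outright. The pyrone `O=c1[cH:1][cH:9][cH:8][cH:6]o1` is a ring with a ring oxygen, a carbonyl carbon beside that oxygen and two ring double bonds. Its carbon C1 is bonded to the carbonyl carbon, and its carbon C6 to the ring oxygen; C9 and C8 stand between them. The alkene `[CH2:3]=[CH:4][N+](=O)[O-]` is nitroethene: C4 bears the nitro group and one hydrogen, and C3 is a methylene end. The product `O=C1O[C@H:6]2[CH:8]=[CH:9][C@@H:1]1[C@H:4]([N+](=O)[O-])[CH2:3]2` is a bicyclic lactone with C1 and C6 as bridgeheads, each bearing one hydrogen. C1-C9, C8-C6 and C4-C3 each drop to a single bond, and C9-C8 rises to a double bond. Three bridges link C1 and C6: C9 and C8, the carbonyl carbon and ring oxygen, and C4 and C3. C1, C6 and C4 are drawn as stereocentres. Reaction energies are differences between the separate, relaxed molecules of the two sides; the geometries come from B3LYP-D3(BJ)/def2-SVP and stay the same at both levels; electronic energies in the gas phase are used throughout. For this step the calculation gives a reaction energy of -27.8 kcal/mol at B3LYP-D3(BJ)/def2-SVP and of -32.0 kcal/mol at ωB97M-V/def2-TZVP: a shift of -4.2 kcal/mol. For this class (317 counted steps), the shift has a median of -5.2 kcal/mol, eight of ten from -6.4 kcal/mol to -4.2 kcal/mol; among those counted, this step lies at the upper end of that span. For a further step in this class, the class's rule gives that step's reaction energy at ωB97M-V/def2-TZVP as the one at B3LYP-D3(BJ)/def2-SVP less 5.2 kcal/mol, usually to within 1.2 kcal/mol (how far that span reaches from its median); it is the shift's spread that the margin measures: how near either level comes to the true value is another matter. On this step: -27.8 kcal/mol less 5.2 kcal/mol gives -33.0 kcal/mol, where ωB97M-V/def2-TZVP gives -32.0 kcal/mol; the difference, 1.0 kcal/mol, is inside the margin.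

How often such an estimate holds was counted on some computed cases of the class; for further cases it may hold less often.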